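Let us put the two drawings side by side and read off which bonds change, and then ask which other reactions change the same bonds. On the left we have `C[c:7]1[cH:8]o[c:6](O)[c:4]1N`, on the right `C[C:7]1=[C:4](N)[C@@:6]2(O)O[C@H:8]21`. The starting ring counts five atoms: one oxygen and four carbons, C6, C4, C7 and C8. C6 bears the hydroxy group, C4 the amino group, C7 the methyl group, and C8 keeps its hydrogen. C6 and C8 are the two carbons next to the ring oxygen, one on either side of it. In the product they are joined to one another: C6-C8 forms. The oxygen stays bonded to both, so the product holds a small ring of three atoms, oxygen, C6 and C8, fused along the new bond to a ring of four carbons. Within that carbon ring the drawing has moved the double bonds. C6-C4 drops to a single bond, C4-C7 rises to a double bond, and C7-C8 drops to a single bond. For that last reading we add that bond orders are Wiberg bond orders in the IAO basis, at B3LYP-D3(BJ)/def2-SVP.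

Now to the neighbours. What makes a set of reactions a fair comparison for this one, and how many of them do we have?

What makes these reactions one class: C6-C8 forms, and C6-C4 and C4-C7 and C7-C8 change their bond order; one reactant molecule; the RGD1 data set, computed anew at B3LYP-D3(BJ)/def2-SVP. Nothing else is shared by rule. The numbers of the class are counted over the 39 reactions of this class from the RGD1 data set that we have computed anew, each with a path of our own that joins its two ends.

Before we write an energy on the board, we fix the convention: the level is ωB97M-V/def2-TZVP//B3LYP-D3(BJ)/def2-SVP in the gas phase and the energies are given in electronic energy, unless something else is named; a barrier is counted from the minimum at the reactant end of the path. With that settled, how high do the barriers of the set sit? The set has a median barrier of the class of 86.2 kcal/mol in electronic energy above the minimum at the reactant end of the path. Toward its upper end we find a 90th-percentile barrier of the class of 91.3 kcal/mol. That median is our anchor; it is a number of the set, and it is not this reaction's barrier.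

What does the card then say for our own molecule, when our molecule is kept out of the count? Here the class card's estimate of 86.3 kcal/mol for the barrier in electronic energy above the minimum at the reactant end of the path at ωB97M-V/def2-TZVP//B3LYP-D3(BJ)/def2-SVP in the gas phase, made without this reaction, came out 0.4 kcal/mol too high. How good is such a left-out median across the set? We find a mean absolute error of 5.7 kcal/mol for the card's own estimate of the barrier in electronic energy (the median of the other members), each member left out in turn, and for 23% of the members the left-out estimate lies within two kcal/mol of the calculated barrier.

Now the case itself. For this ring closure the calculation finds an 85.9 kcal/mol barrier in electronic energy above the minimum at the reactant end of the path at ωB97M-V/def2-TZVP//B3LYP-D3(BJ)/def2-SVP in the gas phase. Where does the bicyclic product end up? The two ends of the path are separated by a reaction energy of 53.5 kcal/mol in electronic energy between the minima at the two ends of the path at ωB97M-V/def2-TZVP//B3LYP-D3(BJ)/def2-SVP in the gas phase, and beside it we write a median reaction energy of the class of 57.2 kcal/mol in electronic energy. As for the place of the saddle point on the path, the transition state is early.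

The lengths come at the end. How far apart are the two carbons when the new bond is being made? The set shows a median C6-C8 length of 1.86 Å at the transition states of the class and a 10th-percentile C6-C8 length of 1.82 Å. The reacting atoms C6 and C8 at our saddle point form a ring of three atoms with the bridging oxygen, and the optimised structure there has a C6-C8 distance of 1.98 Å at the transition state. Held against that value, the class card's estimate of 1.86 Å for C6-C8 at the transition state, made without this reaction, came out 0.12 Å too short.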